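`[H]/[C-:4]=[O+:7]/[C:9](=O)CC(C)C`

Three atoms carry the whole change: C4, O7 and C9, and at the saddle point they form a ring of three. The starting structure is `[H]/[C-:4]=[O+:7]/[C:9](=O)CC(C)C`. In it O7 bears a formal positive charge and sits between two carbons: C4, which carries one hydrogen and a formal negative charge, and C9, the carbonyl carbon of the acyl group with its isobutyl tail. The product is `CC(C)C[C:9](=O)[CH:4]=[O:7]`, an aldehyde carbon bonded directly to a ketone carbon.

Reading one drawing against the other, the acyl group changes its point of attachment. C9-O7 breaks, and C9-C4 forms. C9 slides from the oxygen to the neighbouring carbon, and the formal charges on C4 and O7 are gone in the product. The isobutyl chain and the carbonyl oxygen on C9 are drawn the same on both sides of the arrow.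

The saddle point and the minima on either side of it were optimised at B3LYP-D3(BJ)/def2-SVP in the gas phase. Every other level is a single-point energy on those same structures. Two things are open. How high is the climb for this acyl shift? And how far does the answer depend on the level named beside it?

A word on bookkeeping: barriers are counted from the minimum at the reactant end of the path; unless something else is named they are given in electronic energy, in the gas phase, at B3LYP-D3(BJ)/def2-SVP. For the geometry's own level the result is a barrier of 11.9 kcal/mol in electronic energy above the minimum at the reactant end of the path at B3LYP-D3(BJ)/def2-SVP in the gas phase. With the dispersion term left out, the same structures give a barrier of 11.3 kcal/mol in electronic energy above the minimum at the reactant end of the path at B3LYP/def2-SVP//B3LYP-D3(BJ)/def2-SVP in the gas phase. Next in line comes a barrier of 13.9 kcal/mol in electronic energy above the minimum at the reactant end of the path at M06-2X/def2-TZVP//B3LYP-D3(BJ)/def2-SVP in the gas phase. The fourth level yields a barrier of 13.2 kcal/mol in electronic energy above the minimum at the reactant end of the path at ωB97M-V/def2-TZVP//B3LYP-D3(BJ)/def2-SVP in the gas phase.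

What does the step give back once C9 has arrived on C4? The optimisation level finds a reaction energy of -55.7 kcal/mol in electronic energy between the minima at the two ends of the path at B3LYP-D3(BJ)/def2-SVP in the gas phase. Its partner lacking the dispersion term has a reaction energy of -56.0 kcal/mol in electronic energy between the minima at the two ends of the path at B3LYP/def2-SVP//B3LYP-D3(BJ)/def2-SVP in the gas phase. Then there is a reaction energy of -52.4 kcal/mol in electronic energy between the minima at the two ends of the path at M06-2X/def2-TZVP//B3LYP-D3(BJ)/def2-SVP in the gas phase. The remaining level returns a reaction energy of -52.4 kcal/mol in electronic energy between the minima at the two ends of the path at ωB97M-V/def2-TZVP//B3LYP-D3(BJ)/def2-SVP in the gas phase.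

Now the shifts in the barrier, each against the level of the geometry and in the same order. As for dispersion, at B3LYP-D3(BJ)/def2-SVP, in electronic energy, the D3(BJ) dispersion term moves the barrier, counted from the minimum at the reactant end of the path, by 0.6 kcal/mol, which counts as about the same. Set against B3LYP-D3(BJ)/def2-SVP, M06-2X/def2-TZVP//B3LYP-D3(BJ)/def2-SVP raises the barrier, counted from the minimum at the reactant end of the path, by 2.0 kcal/mol, both in electronic energy in the gas phase. Set against B3LYP-D3(BJ)/def2-SVP, ωB97M-V/def2-TZVP//B3LYP-D3(BJ)/def2-SVP raises the barrier, counted from the minimum at the reactant end of the path, by 1.3 kcal/mol, both in electronic energy in the gas phase.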